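Start with the groups on the reacting atoms, in the reaction as drawn: `C[C:5]([CH:1]=[CH2:6])=[CH2:3].N#Cc1cccc([CH:8]=[O:4])c1>>C[C:5]1=[CH:1][CH2:6][C@H:8](c2cccc(C#N)c2)[O:4][CH2:3]1`. On the left, C3 and C6 are methylene ends, each with two hydrogens. C5 sits next to C3 and carries the methyl group, while C1 sits next to C6 and carries one hydrogen. On the other partner, C8 is the aldehyde carbon, bearing one hydrogen and the aryl ring, with the cyano group meta to it on that ring. O4 is the aldehyde oxygen, and nothing else is attached to it.

C6-C8 forms and C3-O4 forms, so a ring of six atoms closes. C1-C5 rises to a double bond. C6-C1 drops to a single bond, C5-C3 drops to a single bond, and C8-O4 drops to a single bond.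

As drawn, from left to right, this step is a hetero-Diels-Alder reaction of a diene with a heterodienophile.

What height should this have? The forecaster reasoned that the carbonyl would be a poor partner because its pi bond should be strong. It expected the oxygen end to be reluctant to bond at the saddle point. From that one would expect a barrier above that of an all-carbon cycloaddition.

The forecaster also reasoned that trading three pi bonds for two sigma bonds and one pi bond would release energy. It expected less release than in the carbon case because the strong carbonyl pi bond would be lost. The conjugation of the aryl ring with the carbonyl would disappear as well, in the forecaster's view. The forecaster judged the cyano-bearing ring a spectator.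

Now the calculation. The setting, unless another is named: electronic energy, ωB97M-V/def2-TZVP//B3LYP-D3(BJ)/def2-SVP, the gas phase, with a barrier measured from the separated molecules. This step's numbers are for its exo transition state, which lies above the endo one. The climb to the saddle point is a barrier that comes to 27.2 kcal/mol in electronic energy above the separated molecules at ωB97M-V/def2-TZVP//B3LYP-D3(BJ)/def2-SVP in the gas phase. On the height, the blind forecast of 27.0 kcal/mol for the barrier in electronic energy above the separated molecules at ωB97M-V/def2-TZVP//B3LYP-D3(BJ)/def2-SVP in the gas phase lies 0.2 kcal/mol under the calculated value and counts as a hit.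

The same saddle point also has a barrier that comes to 30.1 kcal/mol in electronic energy above the complex of the two partners at ωB97M-V/def2-TZVP//B3LYP-D3(BJ)/def2-SVP in the gas phase. Counted from the complex of the two partners the barrier in electronic energy at B3LYP-D3(BJ)/def2-SVP in the gas phase is 4.6 kcal/mol higher than counted from the separated molecules. One caution: in a basis of this size each partner borrows the other's basis functions once the two are close, which lowers the complex and the transition state by a few kcal/mol against the separated molecules (basis-set superposition).

Next, keep the geometries and swap the level. With the saddle point and the minima on both sides kept as optimised at B3LYP-D3(BJ)/def2-SVP, the barrier in electronic energy above the separated molecules in the gas phase comes to 21.2 kcal/mol at B3LYP-D3(BJ)/def2-SVP, 26.9 kcal/mol at M06-2X/def2-TZVP, 19.2 kcal/mol at PBE0-D3(BJ)/def2-SVP, 25.2 kcal/mol at ωB97X-D/def2-SVP and 27.2 kcal/mol at ωB97M-V/def2-TZVP. Take the shifts one at a time. Set against B3LYP-D3(BJ)/def2-SVP, M06-2X/def2-TZVP//B3LYP-D3(BJ)/def2-SVP raises the barrier, counted from the separated molecules, by 5.7 kcal/mol; both barriers are in electronic energy in the gas phase. Next, set against B3LYP-D3(BJ)/def2-SVP, ωB97X-D/def2-SVP//B3LYP-D3(BJ)/def2-SVP raises the barrier, counted from the separated molecules, by 4.0 kcal/mol; both barriers are in electronic energy in the gas phase. Last of the three, set against B3LYP-D3(BJ)/def2-SVP, PBE0-D3(BJ)/def2-SVP//B3LYP-D3(BJ)/def2-SVP lowers the barrier, counted from the separated molecules, by 2.0 kcal/mol; both barriers are in electronic energy in the gas phase.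

The medium comes at the end of this list. At B3LYP-D3(BJ)/def2-SVP, in electronic energy, the SMD (solvation model based on density) continuum model of acetonitrile in place of the gas phase moves the barrier, counted from the separated molecules, by 0.8 kcal/mol: the two values count as about the same. Next, at B3LYP-D3(BJ)/def2-SVP, in electronic energy, a conductor-like polarizable continuum model of toluene in place of the gas phase moves the barrier, counted from the separated molecules, by 0.6 kcal/mol: the two values count as about the same. Then at B3LYP-D3(BJ)/def2-SVP, in electronic energy, the SMD (solvation model based on density) continuum model of toluene in place of the gas phase moves the barrier, counted from the separated molecules, by 0.6 kcal/mol: the two values count as about the same.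

Where does the step lead? The step has a reaction energy that comes to -26.3 kcal/mol in electronic energy between the separate, relaxed molecules of the two sides at ωB97M-V/def2-TZVP//B3LYP-D3(BJ)/def2-SVP in the gas phase. The blind forecast of -17.0 kcal/mol for the reaction energy in electronic energy between the separate, relaxed molecules of the two sides at ωB97M-V/def2-TZVP//B3LYP-D3(BJ)/def2-SVP in the gas phase lies 9.3 kcal/mol over the calculated value. The path has a reaction energy that comes to -23.3 kcal/mol in electronic energy between the minima at the two ends of the path at ωB97M-V/def2-TZVP//B3LYP-D3(BJ)/def2-SVP in the gas phase. It also has a reaction energy that comes to -20.3 kcal/mol in electronic energy between the minima at the two ends of the path at B3LYP-D3(BJ)/def2-SVP in the gas phase.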